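`O[C:4](O)=[O:8].C[CH:5]=[CH2:9]`

Two hydroxyl groups sit on C4 and a methyl group sits on C5, and you can read both off the reaction as drawn: `O[C:4](O)=[O:8].C[CH:5]=[CH2:9]>>C[CH:5]1[O:8][C:4](O)(O)[CH2:9]1`. In this step, as in every member of its class, a carbon-carbon bond forms, a carbon-oxygen bond forms, a carbon-carbon double bond becomes a single bond and a carbon-oxygen double bond becomes a single bond; the members are steps that start from two molecules, all from a public data set and recomputed here. For the class it counts which bonds change and which of them share an atom, nothing else in the molecules; no member has more than 10 non-hydrogen atoms.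

What are you looking at? One partner is carbonic acid, `[O:8]=[C:4](O)O`, whose C4 also holds the double bond to O8. The other is propene, `[CH2:9]=[CH:5]C`, whose double bond joins C5, with its one hydrogen, to the methylene end C9.

Which bonds change between these atoms? The new bond C9-C4 forms between the methylene end and the central carbon of the acid, and the new bond C5-O8 forms between the methyl-bearing carbon and the oxygen of the double bond. C5-C9 drops to a single bond, and C4-O8 drops to a single bond.

What is new in the product, `C[CH:5]1[CH2:9][C:4](O)(O)[O:8]1`? It has a four-membered ring, with O8 as its one oxygen and C4, C5 and C9 as its carbons: the molecule is an oxetane. C4 now bears two hydroxyl groups, O8 and C9, while C5 bears the methyl group, a hydrogen, O8 and C9.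

Barriers from the separated molecules, in electronic energy, in the gas phase, on geometries optimised at B3LYP-D3(BJ)/def2-SVP. From B3LYP-D3(BJ)/def2-SVP to ωB97M-V/def2-TZVP this step's barrier goes from 57.0 kcal/mol to 58.2 kcal/mol: by +1.2 kcal/mol. Over 193 steps of the class, computed alike, that change has a median of +1.0 kcal/mol; its middle eight tenths run from -0.5 kcal/mol to +3.1 kcal/mol: this step lies inside that span. Here the allowance outweighs the class's median move, +1.0 kcal/mol; for a next step of this class computed alike, add the class's median to its barrier at B3LYP-D3(BJ)/def2-SVP and allow 2.1 kcal/mol either way for the barrier at ωB97M-V/def2-TZVP: it held in eight of ten or more of these steps. Left as it stands, this step's 57.0 kcal/mol at B3LYP-D3(BJ)/def2-SVP lies 1.2 kcal/mol from its barrier at ωB97M-V/def2-TZVP; once the median is added the distance is 0.2 kcal/mol (the sum: 58.0 kcal/mol): within the allowance. This step belongs to the 193 steps counted.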